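I start at the reactant end of the path, before any bond has started to change. I write the step down first: `CC(C)OC[C@@:9]1([F:1])[N:3]=[N:6]1>>CC(C)OC[C:9][F:1].[N:3]#[N:6]`. I take the left-hand side first. The reactant holds a three-membered ring. Its members are C9, N3 and N6. N3 and N6 share a double bond. N3 and N6 carry no other atoms. C9 carries F1 and the side chain. I read that chain outward from C9: a methylene group, then an oxygen, then an isopropyl group.

Now the right-hand side. N3 and N6 stand alone there, joined by a triple bond. C9 holds two bonds there, one to F1 and one to the methylene group. So I commit to the list of breaking bonds. C9-N3 breaks. C9-N6 breaks. That makes two bonds to break, and I hold to that count. C9-F1 is drawn single on both sides. The side chain is drawn alike on both sides.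

The step drawn here, read from left to right, is a loss of dinitrogen from a diazirine to a carbene.

I fix my terms before I walk the path. The setting, unless another is named: electronic energy, B3LYP-D3(BJ)/def2-SVP, the gas phase; a barrier is measured from the minimum at the reactant end of the path. The bond orders are of Wiberg's kind, in the IAO basis.

I turn to the ring atoms now: C9, N3 and N6. How do C9-N3 and C9-N6 stand at a point on the climb? The point at 26% of the stretch of the path in which the bonds change has an electronic energy at B3LYP-D3(BJ)/def2-SVP in the gas phase of 35.4 kcal/mol above the minimum at the reactant end of the path, with 1.91 Å for C9-N3 (bond order 0.65), 1.65 Å for C9-N6 (0.77).

Where does the transition state lie? The transition state comes at 34% of the stretch of the path in which the bonds change.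

How high is the climb to it? The calculation finds a 36.6 kcal/mol barrier in electronic energy above the minimum at the reactant end of the path at B3LYP-D3(BJ)/def2-SVP in the gas phase. Right beside it stands a 37.0 kcal/mol barrier in electronic energy above the minimum at the reactant end of the path at ωB97M-V/def2-TZVP//B3LYP-D3(BJ)/def2-SVP in the gas phase.

How far have the two breaking bonds come at the transition state? The two breaking bonds have made 38% of their change in bond order at the transition state, on average: by that measure (under 40% early, over 60% late) it is early; where it lies on the way, in per cent of the stretch, is another measure. Along the path the bonds change in one stage.

I keep my eyes on C9 and go on toward the product end. What remains of C9-N3 and C9-N6 on the descent? The point at 77% of the stretch of the path in which the bonds change has an electronic energy at B3LYP-D3(BJ)/def2-SVP in the gas phase of 23.0 kcal/mol above the minimum at the reactant end of the path, with 2.51 Å for C9-N3 (bond order 0.11), 2.24 Å for C9-N6 (0.15).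

From the point at 77% of that stretch the energy has 11.4 kcal/mol yet to fall to the minimum at the product end of the path. For the whole step the calculation has a reaction energy in electronic energy between the minima at the two ends of the path at B3LYP-D3(BJ)/def2-SVP in the gas phase that comes to 11.6 kcal/mol. On the same geometries the more reliable ωB97M-V/def2-TZVP gives this step a reaction energy of +5.8 kcal/mol.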